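On the left of `COc1ccc(-c2ccc(-[c:1]3[n:3][s:9][c:4](=O)[o:5]3)o2)cc1>>COc1ccc(-c2ccc([C:1]#[N+:3][S-:9])o2)cc1.O=[C:4]=[O:5]`, a furan ring sits directly on C1, joined through a furan carbon next to the furan oxygen; the other carbon next to that oxygen carries a phenyl ring with a methoxy group para to the furan. The step drawn here, read from left to right, is a loss of carbon dioxide from a 1,3,4-oxathiazol-2-one to a nitrile sulfide.

The five-membered ring of the reactant holds, in order, C1, N3, S9, C4 and O5, and a bond from O5 back to C1 closes it. C1 is bonded to the furan, to N3 and to O5. N3 has C1 and S9 as its neighbours, and S9 has N3 and C4. C4 is the carbonyl carbon of the ring: beyond S9 and O5 it bears an exocyclic oxygen through a double bond. O5 links C4 to C1. None of the five ring atoms carries a hydrogen, and the reactant has no formal charge. No bond of the furan or of the methoxyphenyl group changes as drawn.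

Two bonds break, C1-O5 and S9-C4, and both belong to the five-membered ring. These two cuts divide the ring into two parts, so one molecule gives two. C4-O5 rises to a double bond, and C4, O5 and the exocyclic oxygen make up carbon dioxide. On the furan remains an open chain of three atoms: C1 and N3 share a triple bond, N3 bears a formal positive charge, and S9, bonded to N3 alone, bears a formal negative charge.

Counted from the reactant at its lowest located minimum: electronic energies, gas phase, geometries from B3LYP-D3(BJ)/def2-SVP throughout. 34.4 kcal/mol at B3LYP-D3(BJ)/def2-SVP, 41.8 kcal/mol at ωB97M-V/def2-TZVP: this step's barrier moves by +7.4 kcal/mol between the two. The 97 steps of its class computed alike show +7.5 kcal/mol in the median for that change, eight of ten between +6.5 kcal/mol and +8.0 kcal/mol: this step lies inside that span. What to allow for on a next step of this class computed alike: 1.0 kcal/mol around the barrier at B3LYP-D3(BJ)/def2-SVP with the class's median added, as in eight of ten or more of these steps. On this step itself 34.4 kcal/mol with the median added gives 41.9 kcal/mol, 0.1 kcal/mol from the 41.8 kcal/mol at ωB97M-V/def2-TZVP: within that allowance.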